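A: Start with the reactant, `N#CC[C:8]1=[CH:3][CH2:4][S:1](=O)(=O)[C@@H:5]1c1ccccc1`. S1 carries two oxo groups and sits in a five-membered ring between C4, a methylene end, and C5, which bears the phenyl group. C8 bears the cyanomethyl group and is double-bonded to C3.

B: And the step as drawn?

A: It runs `N#CC[C:8]1=[CH:3][CH2:4][S:1](=O)(=O)[C@@H:5]1c1ccccc1>>N#CC/[C:8]([CH:3]=[CH2:4])=[CH:5]/c1ccccc1.O=[S:1]=O`. As drawn, from left to right, this step is a cheletropic loss of sulfur dioxide from a 3-sulfolene to a diene.

B: So C4-S1 and C5-S1 both break, and the sulfur leaves with its two oxygens. On the carbon side, C4-C3 rises to a double bond, C8-C5 rises to a double bond, and C3-C8 drops to a single bond. Where do the structures for this come from?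

A: The saddle point and the minima on both sides were optimised at B3LYP-D3(BJ)/def2-SVP. Every other level is a single point on those structures.

B: Then two questions are open. How high is the barrier at that level, and how far does the number differ at the others?

A: What follows is electronic energy at B3LYP-D3(BJ)/def2-SVP in the gas phase wherever nothing else is named, with each barrier counted from the reactant at its lowest located minimum. The calculation finds a 21.2 kcal/mol barrier in electronic energy above the reactant at its lowest located minimum at B3LYP-D3(BJ)/def2-SVP in the gas phase.

B: And the two sides of the reaction?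

A: Between them stands a reaction energy of 9.0 kcal/mol in electronic energy between the separate, relaxed molecules of the two sides at B3LYP-D3(BJ)/def2-SVP in the gas phase.

B: What does the dispersion term contribute?

A: Dropping that term gives a 21.4 kcal/mol barrier in electronic energy above the reactant at its lowest located minimum at B3LYP/def2-SVP//B3LYP-D3(BJ)/def2-SVP in the gas phase. At B3LYP-D3(BJ)/def2-SVP, in electronic energy, the D3(BJ) dispersion term moves the barrier, counted from the reactant at its lowest located minimum, by 0.2 kcal/mol, which counts as about the same. For the two sides, the computed value is a reaction energy of 0.0 kcal/mol in electronic energy between the separate, relaxed molecules of the two sides at B3LYP/def2-SVP//B3LYP-D3(BJ)/def2-SVP in the gas phase.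

B: Now change the basis set. What comes with B3LYP-D3(BJ)/def2-TZVP?

A: The computed answer is a 26.5 kcal/mol barrier in electronic energy above the reactant at its lowest located minimum at B3LYP-D3(BJ)/def2-TZVP//B3LYP-D3(BJ)/def2-SVP in the gas phase. Going from B3LYP-D3(BJ)/def2-SVP to B3LYP-D3(BJ)/def2-TZVP//B3LYP-D3(BJ)/def2-SVP, in electronic energy in the gas phase, raises the barrier, counted from the reactant at its lowest located minimum, by 5.3 kcal/mol. The two sides stand at a reaction energy of 12.3 kcal/mol in electronic energy between the separate, relaxed molecules of the two sides at B3LYP-D3(BJ)/def2-TZVP//B3LYP-D3(BJ)/def2-SVP in the gas phase.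

B: Two levels remain. What about M06-2X/6-311+G(d,p)?

A: The calculation arrives at a 30.3 kcal/mol barrier in electronic energy above the reactant at its lowest located minimum at M06-2X/6-311+G(d,p)//B3LYP-D3(BJ)/def2-SVP in the gas phase. Going from B3LYP-D3(BJ)/def2-SVP to M06-2X/6-311+G(d,p)//B3LYP-D3(BJ)/def2-SVP, in electronic energy in the gas phase, raises the barrier, counted from the reactant at its lowest located minimum, by 9.1 kcal/mol. Between the two sides lies a reaction energy of 14.0 kcal/mol in electronic energy between the separate, relaxed molecules of the two sides at M06-2X/6-311+G(d,p)//B3LYP-D3(BJ)/def2-SVP in the gas phase.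

B: And ωB97X-D/6-311+G(d,p)?

A: Here the saddle point comes out with a 31.8 kcal/mol barrier in electronic energy above the reactant at its lowest located minimum at ωB97X-D/6-311+G(d,p)//B3LYP-D3(BJ)/def2-SVP in the gas phase. Going from B3LYP-D3(BJ)/def2-SVP to ωB97X-D/6-311+G(d,p)//B3LYP-D3(BJ)/def2-SVP, in electronic energy in the gas phase, raises the barrier, counted from the reactant at its lowest located minimum, by 10.6 kcal/mol. For the two sides, the last computed value is a reaction energy of 12.7 kcal/mol in electronic energy between the separate, relaxed molecules of the two sides at ωB97X-D/6-311+G(d,p)//B3LYP-D3(BJ)/def2-SVP in the gas phase.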